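`C[C:4](=[CH2:2])[CH-:9][N+:8](c1ccc(Cl)cc1)=[CH2:5]`

The bond to make is C5-C2, nothing has to be broken outright, and the bonds that must be redrawn next to it are N8-C5, C4-C2 and C9-C4, in the step `C[C:4](=[CH2:2])[CH-:9][N+:8](c1ccc(Cl)cc1)=[CH2:5]>>C[C:4]1=[CH:9][N:8](c2ccc(Cl)cc2)[CH2:5][CH2:2]1`. As drawn, from left to right, this step is a 1,5-electrocyclisation of a C-vinyl azomethine ylide.

Read the left side atom by atom. C9 carries the negative charge and stands between C4 and N8. N8 carries the positive charge and the chlorophenyl ring, and it is double-bonded to the methylene end C5. C4 carries the methyl group and is double-bonded to the methylene end C2. So C2 and C5 are the two ends of the chain, with C4, C9 and N8 between them. The chlorophenyl ring and the methyl group stand in none of the bond changes drawn here. On the right, C5-C2 is a new bond. N8-C5 drops to a single bond, C4-C2 drops to a single bond, and C9-C4 rises to a double bond, which leaves N8 and C9 neutral. The drawn product has a five-membered ring with the nitrogen in it and the methyl group on the double bond of that ring.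

What a chemist wants from this drawing is the height of the climb to the new bond and the place of the transition state on the way there. The level here is B3LYP-D3(BJ)/def2-SVP in the gas phase and the kind of energy electronic energy, save where another is named; a barrier is measured from the minimum at the reactant end of the path. By bond order is meant the Wiberg bond order in the IAO basis, by charge the IAO charge.

Where does the transition state lie? The transition state is reached at 38% of the stretch of the path in which the bonds change. The bond to watch there is C5-C2: once 38% of the stretch of the path in which the bonds change lies behind, the electronic energy at B3LYP-D3(BJ)/def2-SVP in the gas phase has come to 8.0 kcal/mol above the minimum at the reactant end of the path; C5-C2 measures 2.51 Å (bond order 0.42). How high is that climb? The calculation gives an 8.0 kcal/mol barrier at B3LYP-D3(BJ)/def2-SVP in the gas phase, in electronic energy, above the minimum at the reactant end of the path, alongside an 8.1 kcal/mol barrier at ωB97M-V/def2-TZVP//B3LYP-D3(BJ)/def2-SVP in the gas phase, in electronic energy, above the minimum at the reactant end of the path. How far has the bond change come at this transition state? Judged by how far the bond change has come at the transition state, 30% (under 40% early, over 60% late), the transition state is early; the per cent of the stretch says where it lies on the way, which is another measure. The path runs in one stage.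

Where along the stretch is C5-C2 at the midpoint of its change? C5-C2 is half changed at 52% of the stretch of the path in which the bonds change. For the other side of the stretch, look at C5-C2 once more: once 97% of the stretch of the path in which the bonds change lies behind, the electronic energy at B3LYP-D3(BJ)/def2-SVP in the gas phase has come to 27.7 kcal/mol below the minimum at the reactant end of the path; C5-C2 measures 1.76 Å (bond order 0.95). The point at 97% of that stretch is not the path's end: its energy stands 18.2 kcal/mol above the minimum at the product end of the path. Over the whole step the calculation comes to a -45.9 kcal/mol reaction energy at B3LYP-D3(BJ)/def2-SVP in the gas phase, in electronic energy, between the minima at the two ends of the path.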